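Let's begin with what is drawn on the board: `Br[C:3]([CH:9]=[CH2:6])=[CH2:2].C/[N:1]=[CH:7]/C1CCC1>>C[N:1]1[CH2:2][C:3](Br)=[CH:9][CH2:6][C@H:7]1C1CCC1`. Bromine sits on C3, an inner carbon of the four-carbon chain, and C3 carries the methylene end C2 on one side and C9 on the other. C9 leads on to the second methylene end, C6. In the other molecule, a methyl group sits on N1 and a cyclobutyl group sits on C7.

We draw the two new bonds, C6-C7 and C2-N1. C3-C2, C6-C9 and C7-N1 each drop to a single bond, while C9-C3 rises to a double bond. Bromine stays on C3 in the new ring. The step drawn here, read from left to right, is a hetero-Diels-Alder reaction of a diene with a heterodienophile. At the transition state the reacting atoms form a ring of six atoms, and the arrangement is exo, with cyclobutyl as the reference group.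

How high is the barrier of this step? And when we say "the barrier", which kind of energy do we mean, and where do we start counting?

We need a convention before we write anything down: unless the sentence names something else, read every energy as electronic energy at ωB97M-V/def2-TZVP on geometries from B3LYP-D3(BJ)/def2-SVP in the gas phase and every barrier as measured from the separated molecules. Our first entry is a barrier of 22.1 kcal/mol at ωB97M-V/def2-TZVP//B3LYP-D3(BJ)/def2-SVP in the gas phase, in electronic energy, above the separated molecules. With the zero-point terms included, we write a barrier of 23.8 kcal/mol at ωB97M-V/def2-TZVP//B3LYP-D3(BJ)/def2-SVP in the gas phase, in electronic energy with zero-point energy, above the separated molecules. Enthalpy comes next, as a barrier of 23.2 kcal/mol at ωB97M-V/def2-TZVP//B3LYP-D3(BJ)/def2-SVP in the gas phase, in enthalpy, above the separated molecules.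

The free energy of activation is the difference in Gibbs energy between the saddle point and the starting state. For this step the calculation finds a barrier of 37.3 kcal/mol at ωB97M-V/def2-TZVP//B3LYP-D3(BJ)/def2-SVP in the gas phase, in free energy (harmonic, 1 atm), above the separated molecules. Treating the low modes differently, we have a barrier of 37.9 kcal/mol at ωB97M-V/def2-TZVP//B3LYP-D3(BJ)/def2-SVP in the gas phase, in free energy (low modes after Grimme, 1 atm), above the separated molecules. Now we change the standard state. The harmonic treatment shows a barrier of 35.4 kcal/mol at ωB97M-V/def2-TZVP//B3LYP-D3(BJ)/def2-SVP in the gas phase, in free energy (harmonic, 1 M), above the separated molecules. The Grimme treatment shows a barrier of 36.0 kcal/mol at ωB97M-V/def2-TZVP//B3LYP-D3(BJ)/def2-SVP in the gas phase, in free energy (low modes after Grimme, 1 M), above the separated molecules.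

So far we have counted from the separated molecules. With the other zero we write a barrier of 24.0 kcal/mol at ωB97M-V/def2-TZVP//B3LYP-D3(BJ)/def2-SVP in the gas phase, in electronic energy, above the complex of the two partners. The free energy entry from the same complex is a barrier of 28.9 kcal/mol at ωB97M-V/def2-TZVP//B3LYP-D3(BJ)/def2-SVP in the gas phase, in free energy (harmonic, 1 atm), above the complex of the two partners.

How far apart do the two zeros lie? Counted from the complex of the two partners the barrier in electronic energy at B3LYP-D3(BJ)/def2-SVP in the gas phase is 2.4 kcal/mol higher than counted from the separated molecules. Keep basis-set superposition in mind: with a double-zeta basis, partners that sit close use each other's basis functions, so the complex and the saddle point both come out a few kcal/mol too low relative to the separated molecules.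

Where does the step lead? The path ends with a reaction energy of -33.2 kcal/mol at ωB97M-V/def2-TZVP//B3LYP-D3(BJ)/def2-SVP in the gas phase, in electronic energy, between the minima at the two ends of the path. The geometry method gives a reaction energy of -32.5 kcal/mol at B3LYP-D3(BJ)/def2-SVP in the gas phase, in electronic energy, between the minima at the two ends of the path.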